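`O=[S:2]1(=O)[CH2:6][C:5](F)=[CH:8][C@H:4]1c1ccccc1`

A fluoro group on C5 in `O=S1(=O)CC(F)=C[C@H]1c1ccccc1` is exchanged for a chloro group on the same carbon in `O=S1(=O)CC(Cl)=C[C@H]1c1ccccc1`, and every other atom stays as drawn. Each reactant is a five-membered ring of one sulfur atom and four carbon atoms, with a phenyl substituent on one of the carbons. The step is `O=[S:2]1(=O)[CH2:6][C:5](F)=[CH:8][C@H:4]1c1ccccc1>>O=[S:2]=O.F[C:5](=[CH2:6])/[CH:8]=[CH:4]\c1ccccc1` for the fluoro member, and the chloro member runs the same way. C6-S2 and C4-S2 break, and sulfur dioxide leaves the ring. C6-C5 and C8-C4 rise to double bonds, and C5-C8 drops to a single bond. C5, the carrier of the varied group, keeps its three neighbours and loses no bond outright, yet two of the changing bonds meet there. It stands next to C6, one end of a breaking bond, while C8 separates it from C4, the other end.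

How high does the barrier stand for each halogen? How long are the two breaking bonds in each saddle point, and which has gone further? What charge sits on C6, and where does each step end?

For the energies, barriers are counted from the reactant at its lowest located minimum; unless something else is named they are given in electronic energy, in the gas phase, at ωB97M-V/def2-TZVP//B3LYP-D3(BJ)/def2-SVP. In the calculation, from the fluoro member to the chloro member the barrier in electronic energy above the reactant at its lowest located minimum at ωB97M-V/def2-TZVP//B3LYP-D3(BJ)/def2-SVP in the gas phase goes up by 1.7 kcal/mol, from 32.8 kcal/mol to 34.5 kcal/mol.

The two saddle points can now be read bond by bond, and the charges are IAO charges and the bond orders are of Wiberg's kind, in the IAO basis, at B3LYP-D3(BJ)/def2-SVP. Along the path, the transition state is central in both members. C6 adjoins the carbon that bears the group, and C6-S2 comes up for inspection beside C4-S2. In the optimised structures, C4-S2 at the transition state of the fluoro member, 2.50 Å, is longer than C6-S2, 2.17 Å, and C4-S2 at the transition state of the chloro member, 2.53 Å, is longer than C6-S2, 2.18 Å. On progress along these two bonds, at the transition state of the chloro member, C6-S2 is less advanced than C4-S2. Across the pair, the two members are about the same in the C6-S2 distance, the charge on C4 and the charge on S2, all at the transition state.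

What of C6 itself, the carbon beside the varied group? The charge on C6 at the transition state of the fluoro member, -0.40 e, is more negative than that at the transition state of the chloro member, -0.37 e.

Once sulfur dioxide and the diene `C=C(F)/C=C\c1ccccc1` or `C=C(Cl)/C=C\c1ccccc1` stand apart, the step is complete, and the reaction energy in electronic energy between the separate, relaxed molecules of the two sides at ωB97M-V/def2-TZVP//B3LYP-D3(BJ)/def2-SVP in the gas phase for the chloro member, 17.3 kcal/mol, is higher than that for the fluoro member, 15.9 kcal/mol. Returning to the barriers, the barrier in electronic energy above the reactant at its lowest located minimum at B3LYP-D3(BJ)/def2-SVP in the gas phase for the fluoro member, 17.7 kcal/mol, is lower than that for the chloro member, 19.0 kcal/mol.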